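Read the groups off the drawing, and start at the reacting atoms: `C[CH2:8][OH:5].C/[N:4]=[CH:1]/CC1OCCO1>>C[CH:8]=[O:5].C[NH:4][CH2:1]CC1OCCO1`. The step drawn here, read from left to right, is an uncatalysed transfer of two hydrogens from an alcohol to an imine. What does the alcohol, `C[CH2:8][OH:5]`, carry at its reacting atoms? C8 bears a methyl group, O5, H8 and a further hydrogen, and O5 bears H5. And the imine, `C/[N:4]=[CH:1]/CC1OCCO1`? N4 bears a methyl group and has its double bond to C1. C1 bears one hydrogen and a methylene group. That methylene group links it to a dioxolane ring, at the ring carbon that stands between the two oxygens. The ring is five-membered. Which bonds change? H8-C8 breaks and H8-C1 forms; O5-H5 breaks and H5-N4 forms. C8-O5 rises to a double bond, and C1-N4 drops to a single bond. What do you have on the right? One product is the aldehyde `C[CH:8]=[O:5]`, with C8 now bearing a single hydrogen. The other is the secondary amine `C[NH:4][CH2:1]CC1OCCO1`, where N4 now bears the former H5 and C1 now bears the former H8 beside its first hydrogen. The two barriers are taken from the separated molecules; one level serves throughout, B3LYP-D3(BJ)/def2-SVP in the gas phase, for geometries and harmonic frequencies too; in this class two molecules meet at the saddle point. No vibration is ever at rest; what all of them keep at absolute zero is the zero-point energy, and its change enters the barrier. A barrier of 17.5 kcal/mol with zero-point energy stands beside this step's electronic barrier of 19.2 kcal/mol: the correction is -1.7 kcal/mol. Counted over 188 of the class's steps, the correction has a median of -1.7 kcal/mol; the middle four fifths reach from -2.2 kcal/mol to -1.0 kcal/mol; the step told here lies inside that range. The rule to carry over: electronic barrier less 1.7 kcal/mol gives the barrier with zero-point energy, within 0.7 kcal/mol for at least four in five counted steps. 19.2 kcal/mol less 1.7 kcal/mol leaves 17.5 kcal/mol; computed: 17.5 kcal/mol; the gap, 0.0 kcal/mol, lies inside the margin. B3LYP-D3(BJ)/def2-SVP puts this step's electronic barrier too low: on the same geometries ωB97M-V/def2-TZVP gives 30.3 kcal/mol.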